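`C[CH:3]=[N+:7]=[N-:8].CC(=O)N=[C:5]=[S:6]`

The ring in which the bonds change has five atoms, C3, N7, N8, C5 and S6, and the step as drawn is `C[CH:3]=[N+:7]=[N-:8].CC(=O)N=[C:5]=[S:6]>>CC(=O)/N=[C:5]1\[N:8]=[N:7][C@@H:3](C)[S:6]1`. C3 is the diazo carbon, with a methyl group and one hydrogen on it, and N7 and N8 are its two nitrogens. C5 is the central carbon of the isothiocyanate group, with S6 on one side and the nitrogen that bears the acetyl group on the other. Two bonds form: C3-S6 and N8-C5. C3-N7 drops to a single bond. S6-C5 drops to a single bond. In the product, N7 and N8 stand doubly bonded inside the ring, and the acetyl-bearing nitrogen sits outside the ring, doubly bonded to C5.

As drawn, from left to right, this step is a 1,3-dipolar cycloaddition of a diazo compound to an isothiocyanate. This way round at the carbon-sulfur double bond is one of several ways in which these two partners could add: at either double bond of the isothiocyanate group, and either way round at each; calculation alone does not settle which way such partners take in an experiment.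

How high is the barrier of this step? Which kind of energy is meant when somebody quotes it, and counted from what? One convention for these notes: what follows is electronic energy at ωB97M-V/def2-TZVP on geometries from B3LYP-D3(BJ)/def2-SVP in the gas phase, with each barrier counted from the separated molecules, wherever nothing else is named.

Start from the bare energy: the step has a barrier that comes to 16.3 kcal/mol in electronic energy above the separated molecules at ωB97M-V/def2-TZVP//B3LYP-D3(BJ)/def2-SVP in the gas phase. With zero-point energy, the same saddle point shows a barrier that comes to 17.4 kcal/mol in electronic energy with zero-point energy above the separated molecules at ωB97M-V/def2-TZVP//B3LYP-D3(BJ)/def2-SVP in the gas phase.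

The enthalpy of activation is the enthalpy difference between the transition state and the starting molecules, which brings in zero-point energy, thermal energy and the pressure-volume term. For this step the calculation finds a barrier that comes to 16.7 kcal/mol in enthalpy above the separated molecules at ωB97M-V/def2-TZVP//B3LYP-D3(BJ)/def2-SVP in the gas phase.

Free energy comes next, harmonic treatment first: the step shows a barrier that comes to 30.0 kcal/mol in free energy (harmonic, 1 atm) above the separated molecules at ωB97M-V/def2-TZVP//B3LYP-D3(BJ)/def2-SVP in the gas phase. Treating the low modes after Grimme, the step has a barrier that comes to 30.5 kcal/mol in free energy (low modes after Grimme, 1 atm) above the separated molecules at ωB97M-V/def2-TZVP//B3LYP-D3(BJ)/def2-SVP in the gas phase.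

The standard state is the last switch. The harmonic treatment now gives a barrier that comes to 28.2 kcal/mol in free energy (harmonic, 1 M) above the separated molecules at ωB97M-V/def2-TZVP//B3LYP-D3(BJ)/def2-SVP in the gas phase. With the low modes after Grimme, the step shows a barrier that comes to 28.6 kcal/mol in free energy (low modes after Grimme, 1 M) above the separated molecules at ωB97M-V/def2-TZVP//B3LYP-D3(BJ)/def2-SVP in the gas phase.

Up to here every number counts from the separated molecules. There is a second place to start the count. From there the step has a barrier that comes to 21.8 kcal/mol in electronic energy above the complex of the two partners at ωB97M-V/def2-TZVP//B3LYP-D3(BJ)/def2-SVP in the gas phase. In free energy, the same complex as zero gives a barrier that comes to 24.0 kcal/mol in free energy (harmonic, 1 M) above the complex of the two partners at ωB97M-V/def2-TZVP//B3LYP-D3(BJ)/def2-SVP in the gas phase.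

That makes two zeros for one saddle point. How far apart do they lie? Counted from the complex of the two partners the barrier in electronic energy at B3LYP-D3(BJ)/def2-SVP in the gas phase is 8.0 kcal/mol higher than counted from the separated molecules. The depth of the complex is no sharp number here: in a double-zeta basis close partners borrow each other's basis functions, and that lowers both the complex and the transition state by a few kcal/mol against the separated molecules.

Last question: where does the step lead, once the ring has closed? The step has a reaction energy that comes to -18.3 kcal/mol in electronic energy between the minima at the two ends of the path at ωB97M-V/def2-TZVP//B3LYP-D3(BJ)/def2-SVP in the gas phase. The path has a reaction energy that comes to -7.8 kcal/mol in electronic energy between the minima at the two ends of the path at B3LYP-D3(BJ)/def2-SVP in the gas phase.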